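`C=C/[CH:2]=[CH:9]\[CH:3]=[CH:8]/[CH2:6]C1OCCO1>>C=C[CH2:2]/[CH:9]=[CH:3]\[CH:8]=[CH:6]\C1OCCO1`

`C=C/[CH:2]=[CH:9]\[CH:3]=[CH:8]/[CH2:6]c1ccoc1>>C=C[CH2:2]/[CH:9]=[CH:3]\[CH:8]=[CH:6]\c1ccoc1`

As drawn, from left to right, either reaction is a [1,5]-sigmatropic hydrogen shift.

The 1,3-dioxolan-2-yl member and the 3-furyl member share one open chain of seven carbons. Each reactant is a triene: a vinyl group stands on C2, C2-C9 and C3-C8 are double bonds, and C8 is joined to the saturated carbon C6, which bears H6. In both reactions the H6-C2 bond forms and the H6-C6 bond breaks, which carries H6 along the chain from C6 to C2. In the same step C6-C8 and C3-C9 each rise to a double bond, while C8-C3 and C9-C2 each drop to a single bond. The one group that is changed stands on C6, directly on an atom that breaks a bond. In the 1,3-dioxolan-2-yl member this group is a saturated five-membered ring of three carbons and two oxygens, bound through the carbon between the two oxygens. In the 3-furyl member it is a furan ring of four carbons and one oxygen, bound through a ring carbon that has no bond to the oxygen. Each product has C2 as a saturated carbon bearing the former H6 and the vinyl group, and a conjugated diene, C3-C9 and C6-C8, with the member's group on its end carbon C6.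

Each structure is the one optimised at B3LYP-D3(BJ)/def2-SVP, whatever the level of its energy; gaps of 1.0 kcal/mol or less are left uncalled; for either member a barrier is the height above the reactant at its lowest located minimum; every barrier below is an electronic energy in the gas phase. For the 1,3-dioxolan-2-yl member the barrier at M06-2X/def2-TZVP is 43.8 kcal/mol, for the 3-furyl member it is 39.8 kcal/mol: the two lie 4.0 kcal/mol apart, and the 3-furyl member has the lower barrier. The 1,3-dioxolan-2-yl member's barrier stands at 43.1 kcal/mol and the 3-furyl member's at 39.6 kcal/mol at ωB97M-V/def2-TZVP; the gap is 3.5 kcal/mol, and the lower barrier is the 3-furyl member's. With the change of level the 1,3-dioxolan-2-yl member's barrier moves by -0.7 kcal/mol and the 3-furyl member's by -0.2 kcal/mol; the gap, the 3-furyl member's barrier less the 1,3-dioxolan-2-yl member's, goes from -4.0 kcal/mol to -3.5 kcal/mol: a move of 0.5 kcal/mol. Over 243 counted pairs, made of 139 reactions of this class, a gap moves by 0.2 kcal/mol in the median where a barrier moves by 0.2 kcal/mol (sizes alone), and by 0.5 kcal/mol or less in eight pairs of ten; of the 111 pairs with a called gap at M06-2X/def2-TZVP the order is the same at ωB97M-V/def2-TZVP for 102, the other way round for none and too close to call for 9; this pair is one of those counted. Should a further pair of this class come up, carry the gap over from M06-2X/def2-TZVP to ωB97M-V/def2-TZVP unchanged and allow 0.5 kcal/mol, which covers eight cases of ten; a barrier's own median move, 0.2 kcal/mol, does not exceed a gap's 0.2 kcal/mol; how true either level is lies outside these numbers. This pair's own move of the gap, 0.5 kcal/mol, lies within the 0.5 kcal/mol that covers eight cases of ten; the 3-furyl member has the lower barrier at M06-2X/def2-TZVP and at ωB97M-V/def2-TZVP alike: the order holds.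

How often such an estimate holds was counted on some computed cases of the class; for further cases it may hold less often.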